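At the reactant end of the path, before any bond has started to change, the labelled reaction stands as `C[n:3]1[n:6][n:8][c:2](-c2ccccc2-c2ccoc2)[n:7]1>>C[N-:3][N+:7]#[C:2]c1ccccc1-c1ccoc1.[N:6]#[N:8]`. As drawn, from left to right, this step is a loss of dinitrogen from a 2,5-disubstituted tetrazole to a nitrile imine. The reactant holds one five-membered ring of four nitrogen atoms and one carbon atom, and each atom of that ring carries a label. Walking round it from the methylated nitrogen, the sequence is N3, N6, N8, C2, N7, and back to N3. N3 bears the methyl group, and C2 bears a phenyl ring. N6, N7 and N8 bear no substituent. As drawn, the reactant has no formal charges.

The phenyl ring on C2 is itself substituted, at the ring position next to the one bonded to C2. The group on that neighbouring position is a furan ring, attached through a ring carbon that is not adjacent to the furan oxygen. The phenyl and furan rings are drawn alike at both ends of the reaction, and the methyl group stays on N3.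

Two bonds break in this step: C2-N8 and N3-N6. The step forms no bond between atoms that were apart in the reactant. Each of the two broken bonds has a neighbour that remains. C2 stays bonded to N7, and C2-N7 is drawn as a triple bond in the nitrile imine. N6 stays bonded to N8, and N6-N8 is drawn as the triple bond of dinitrogen. The labelled atoms N6 and N8 therefore leave as a separate molecule, carrying no other atom with them.

The other product is an open chain. N3, with its methyl group, is joined to N7, and N7 is joined to C2, which still holds the substituted phenyl ring. In this chain N3 carries a formal negative charge and N7 a formal positive charge. One molecule thus becomes two.

At B3LYP-D3(BJ)/def2-SVP in the gas phase: electronic energies, counted from the minimum at the reactant end of the path; a bond's progress is the share made of its change in Wiberg bond order between the path's two ends. The step has a barrier of 41.3 kcal/mol and a reaction energy of +20.1 kcal/mol. At the saddle point C2-N8 measures 1.80 Å (bond order 0.54) and N3-N6 measures 2.12 Å (bond order 0.35). The 215 steps of its class, computed alike, have a median of 68% for how far the two breaking bonds have come at the saddle point, and eight of ten lie between 67% and 70%; here it is 67% on the mean: this step lies at the lower edge of that span, within a point of its end. Up to a reaction energy of +18.9 kcal/mol, their median, these steps make up the less uphill half, with saddle points at a median of 68%; the other half at 68%: within a point of each other: in this class the two halves do not part; this step is of the more uphill half. Beside two other classes computed alike, from the most downhill on, each with its median reaction energy and the median of how far the bonds have come at its saddle points: a 1,3-dipolar cycloaddition of an azomethine imine to an alkyne, 57 steps: -58.7 kcal/mol, 24%; a transfer of two hydrogens from an amine borane to an imine, 53 steps: -19.8 kcal/mol, 38%; this step's class, 215 steps: +18.9 kcal/mol, 68%. On a next step of this step's class allow for 2 points to either side of the class's median: eight of ten or more of its steps lie within that.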